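`CC(C)C[C:5]#[N+:7][N-:6]/[CH:8]=[N:1]/C`

The carbon C5 bears an isobutyl group and the nitrogen N1 a methyl group, and these two atoms stand at the two ends of one open chain: `CC(C)C[C:5]#[N+:7][N-:6]/[CH:8]=[N:1]/C>>CC(C)C[c:5]1[n:1](C)[cH:8][n:6][n:7]1`.

The step drawn here, read from left to right, is a ring closure of an N-imidoyl nitrile imine to a 4H-1,2,4-triazole.

What is the reactant? It is a single neutral molecule with two formal charges. C5 is triply bonded to N7, which carries the positive charge. N7 is joined to N6, which carries the negative charge. N6 is singly bonded to C8, a carbon with one hydrogen, and C8 is doubly bonded to N1.

Which bond has to form? The drawing marks one new bond, C5-N1, which joins the substituted carbon at one end of the chain to the imine nitrogen at the other.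

What becomes of the bonds along the chain? C5-N7, a triple bond in the reactant, drops to a double bond. N6-C8 rises to a double bond. C8-N1 drops to a single bond. The two formal charges are gone from the drawn product.

What is new in the product? C5-N1 closes a five-membered ring. N1 now bears its methyl group and two ring bonds, and C5 bears its isobutyl group between the ring nitrogens N1 and N7.

Measured from the reactant at its lowest located minimum, the two barriers share one level, B3LYP-D3(BJ)/def2-SVP, which also gave geometries and harmonic frequencies; the gas counts as ideal, 1 atm, 298.15 K; in this class one molecule passes through the saddle point. To the electronic barrier are added the changes in zero-point energy and thermal enthalpy and the entropy term, which is minus the temperature times the change in entropy. +0.9 kcal/mol: that is the correction of this step, whose barrier is 7.4 kcal/mol in electronic energy and 8.3 kcal/mol in free energy. By itself the entropy term is +2.0 kcal/mol: on one molecule's way to the saddle point, translation and nearly all rotation stay as they were. 65 of this class's steps give a median correction of +0.6 kcal/mol; their middle four fifths span 0.0 kcal/mol to +1.2 kcal/mol; the step told here lies inside that range. To estimate a further step of this class, add 0.6 kcal/mol to its electronic barrier and expect to be within 0.6 kcal/mol, as for at least four in five counted steps. Tried on this step: 7.4 kcal/mol and 0.6 kcal/mol add up to 8.0 kcal/mol; the calculation gives 8.3 kcal/mol: 0.3 kcal/mol off, inside the margin.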